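Notes to self, for later. The forecaster could see the structures, the bonds that change, the level and the medium; it could see no number of the calculation.

The step as drawn: `c1cc(c(cc1)OC)C[N:8]([C@H]1CCCN[C@H]1C(c1ccccc1)c1ccccc1)CCC[CH2:3][Br:4]>>c1c(C(c2ccccc2)[C@@H]2NCCC[C@@H]2[N+:8]2(Cc3c(cccc3)OC)CCC[CH2:3]2)cccc1.[Br-:4]`. In kind, the step is a displacement of bromide by an amine of the same chain, which closes a ring.

The reactant holds a saturated six-membered ring with a secondary amine nitrogen, and that ring bears a diphenylmethyl group. Attached to N8 are that ring, a benzyl group bearing a methoxy group, and a chain of four carbons ending in C3, which bears Br4. N8-C3 forms and C3-Br4 breaks. The product has a five-membered ring holding a cationic nitrogen, with bromide as a separate anion.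

The forecaster reasoned that two neutral groups would become a cation and an anion. It thought only the molecule itself could stabilise that separation of charge, and it expected a cost for that. It judged bromide a good leaving group and C3 an open primary carbon, which should lower the barrier. The forecaster also expected a five-membered closure to carry a small penalty. The groups on N8 should cost something during pyramidalisation. The forecaster inferred its barrier from that balance.

For the geometry, the forecaster pictured a late transition state. C3-Br4 should therefore be stretched beyond its normal length. N8-C3 should be fairly advanced but should stay clearly longer than a finished bond. It thought ring closure would help bring N8 close to C3.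

Both geometries and energies are those of a neural network potential named OrbMol v2. The scale is gas-phase electronic energy, from the minimum on the reactant side, unless noted.

Now for the height of the step. The climb comes out as a barrier of 24.5 kcal/mol. The blind forecast of 23.0 kcal/mol for the barrier proved 1.5 kcal/mol too low. Next comes a reaction energy of 4.8 kcal/mol, between the two end minima, the products staying together as an ion pair. The path was followed from one starting conformer.

Then the bonds. GFN2-xTB yielded the Wiberg bond orders. The two changing bonds carry a bond order of 0.29 for N8-C3 at the saddle point and a bond order of 0.56 for C3-Br4. These put the transition state earlier than the forecaster pictured.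

On the bromine side, the optimised structures have C3-Br4 of length 1.96 Å at the start of the path and a C3-Br4 distance of 2.51 Å at the saddle. The forecast of 2.58 Å for C3-Br4 came out 0.07 Å too long.

On the nitrogen side, the computation returns N8-C3 of length 1.53 Å at the product end of the path and an N8-C3 distance of 2.12 Å in the transition state. The guess of 2.05 Å for N8-C3 was 0.07 Å too short. The potential imitates ωB97M-V/def2-TZVPD. The reaction energy is uphill only because nothing solvates the ions in the gas phase: in a polar solvent such a ring closure runs downhill, to the ammonium salt.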